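A: The forecaster could see the structures, the bonds that change, the level, the medium and the question, and it could see no number of the calculation. The step in front of it was `Fc1c(F)c(F)c([C:2]([S:9][CH2:5][CH:8]=[CH2:4])=[CH2:3])c(F)c1F>>Fc1c(F)c(F)c([C:2](=[S:9])[CH2:3][CH2:4][CH:8]=[CH2:5])c(F)c1F`.

B: Read it off for me. What is joined to what on the left?

A: C2 carries the pentafluorophenyl ring, a double bond to C3 and a single bond to S9. S9 is joined to C5 of an allyl chain, and in that chain C8 stands between C5 and the terminal C4, with a double bond from C8 to C4.

B: And on the right?

A: C2 now has a double bond to S9 and keeps the ring. C3 and C4 are joined by a single bond, and the double bond of the chain lies between C8 and C5.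

B: So which bonds change?

A: C3-C4 forms and S9-C5 breaks. C2-S9 rises to a double bond and C5-C8 rises to a double bond, while C3-C2 drops to a single bond and C8-C4 drops to a single bond. The step drawn here, read from left to right, is a Claisen-type [3,3]-sigmatropic rearrangement of an allyl vinyl or allyl aryl ether, sulfide or amine.

B: What did the forecaster make of that from the structures alone?

A: The forecaster reasoned that eclipsing in the boat arrangement should add to the barrier. It reasoned that the pentafluorophenyl group would pull density from the vinyl part and would stabilise the developing thiocarbonyl.

B: And the two distances?

A: The forecaster judged that the long, weak bond from sulfur to C5 should stretch easily. It thought that carbon-carbon bonding should begin at large separations, and that the forming C3-C4 bond should stay long.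

B: What about the position along the path?

A: The forecaster argued that a thiocarbonyl would be weak and that the driving force should be slight. It expected a central transition state. The forecaster concluded with a figure for the barrier and a length for each of the two bonds.

B: Then to the calculation. What does the saddle point look like?

A: The calculation locates a saddle point with a single imaginary frequency of 381i cm-1, and the path has a single stage. At that point the reacting atoms form a ring of six atoms in the boat shape.

B: How long is the bond that forms?

A: The path ends with a C3-C4 distance of 1.55 Å at the product end of the path, and the saddle point has a C3-C4 distance of 2.19 Å at the transition state. The forecast of 2.30 Å for C3-C4 was 0.11 Å too long, which counts as a hit.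

B: And the bond to sulfur?

A: The path starts from an S9-C5 distance of 1.84 Å at the reactant end of the path, and the saddle point stands at an S9-C5 distance of 2.43 Å at the transition state. The forecast of 2.50 Å for S9-C5 was 0.07 Å too long, which counts as a hit.

B: What does the imaginary mode do with these two?

A: C3-C4 makes up 72% of the stretching of the two forming and breaking bonds in the imaginary mode, and S9-C5 makes up 28% of the stretching of the two forming and breaking bonds in the imaginary mode.

B: Distances leave the bonding open. What measure do you take for it?

A: Bond orders are Wiberg bond orders in the IAO basis and charges are IAO charges, at B3LYP-D3(BJ)/def2-SVP. The saddle point has a bond order of 0.40 for C3-C4 at the transition state and a bond order of 0.41 for S9-C5. Around C2 stand a bond order of 1.39 for C2-S9 and a bond order of 1.46 for C3-C2. Around C8 stand a bond order of 1.48 for C5-C8 and a bond order of 1.45 for C8-C4.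

B: And the charges on the two atoms that part company?

A: S9 carries a charge of 0.15 e on S9 at the reactant end of the path and a charge of -0.03 e on S9 at the transition state. C5 carries a charge of -0.31 e on C5 at the reactant end of the path and a charge of -0.25 e on C5 at the transition state.

B: Where does all that place the saddle point on the path?

A: C3-C4 stands at 41% of its change in bond order, and S9-C5 stands at 58% of its change in bond order. On average the two forming and breaking bonds stand at 49% of their change in bond order. The blind forecast that the transition state would be central holds: the transition state is central.

B: Now the energies. What does the step as a whole give?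

A: Here the level is ωB97M-V/def2-TZVP//B3LYP-D3(BJ)/def2-SVP in the gas phase, energies are told in free energy (harmonic, 1 atm) and a barrier is measured from the reactant at its lowest located minimum, save where something else is named. The step comes out with a -1.2 kcal/mol reaction energy at ωB97M-V/def2-TZVP//B3LYP-D3(BJ)/def2-SVP in the gas phase, in free energy (harmonic, 1 atm), between the reactant and the product, each at its lowest located minimum.

B: And how high is the climb?

A: The barrier in free energy (harmonic, 1 atm) above the reactant at its lowest located minimum in the gas phase, always with the saddle point and the minima on both sides as optimised at B3LYP-D3(BJ)/def2-SVP, comes to 25.1 kcal/mol at B3LYP-D3(BJ)/def2-SVP, 28.0 kcal/mol at PBE0-D3(BJ)/def2-TZVP, 33.0 kcal/mol at ωB97X-D/6-311+G(d,p), 33.8 kcal/mol at ωB97X-D/def2-TZVP and 33.2 kcal/mol at ωB97M-V/def2-TZVP. The blind forecast of 31.0 kcal/mol for the barrier in free energy (harmonic, 1 atm) above the reactant at its lowest located minimum at ωB97M-V/def2-TZVP//B3LYP-D3(BJ)/def2-SVP in the gas phase was 2.2 kcal/mol too low.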